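Look first at the two molecules as drawn, before you think about any energy. The diene is `CO[C:2]1=[CH:4]C[CH:8]=[CH:3]1`, a five-membered ring with a methoxy group on C2. C2 is double-bonded to C4, C3 is double-bonded to C8, and a methylene carbon links C4 and C8. The two ends of the diene are therefore C4 and C8. C4 sits right next to the carbon that bears the methoxy group, while C3 stands between that carbon and C8. The partner is `N#C/[CH:1]=[CH:6]/Cl`: C1 carries the cyano group, C6 carries the chlorine, and the two groups stand trans across the C1-C6 double bond.

What must happen? Each end of the diene forms a bond to one carbon of the partner, and the reacting atoms form a ring of six atoms at the transition state. C2-C3 rises to a double bond, while C4-C2, C3-C8 and C1-C6 each drop to a single bond.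

Where is the fork? It lies in which end meets which carbon. On the meta paths C4-C1 and C8-C6 form, as in `CO[C:2]1=[CH:4]C[CH:8]=[CH:3]1.N#C/[CH:1]=[CH:6]/Cl>>CO[C:2]1=[CH:3][C@H:8]2C[C@@H:4]1[C@H:1](C#N)[C@H:6]2Cl`. On the para paths C4-C6 and C8-C1 form, as in `CO[C:2]1=[CH:4]C[CH:8]=[CH:3]1.N#C/[CH:1]=[CH:6]/Cl>>CO[C:2]1=[CH:3][C@@H:8]2C[C@H:4]1[C@@H:6](Cl)[C@@H:1]2C#N`. Each connection comes in an endo and an exo form. That makes four paths: exo meta, endo para, endo meta and exo para.

What would you expect from these drawings alone? The forecaster reasoned that the methoxy group would push electron density onto the neighbouring end, C4. It reasoned that the cyano group would make the remote carbon C6 the most electrophilic site of the partner. The forecaster judged that the para pairing of C4 with C6 and C8 with C1 would be the best match. It expected the meta paths to lie clearly higher. It also expected a small endo preference from overlap of the cyano group with the pi system of the diene. That preference should separate the members of each pair and should leave the gap between para and meta intact. The forecaster expected the barriers to rise from endo para through exo para and endo meta to exo meta.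

What follows is electronic energy at ωB97M-V/def2-TZVP on geometries from B3LYP-D3(BJ)/def2-SVP in the gas phase wherever nothing else is named, with each barrier counted from the separated molecules. On the four barriers, the blind forecast that the barriers would rise in the order the endo para path, the exo para path, the endo meta path and the exo meta path holds as far as the calculation tells them apart: in rising order of the barrier in electronic energy above the separated molecules at ωB97M-V/def2-TZVP//B3LYP-D3(BJ)/def2-SVP in the gas phase: the endo para path, 13.1 kcal/mol, and the exo para path, 14.1 kcal/mol, about the same; the endo meta path, 15.4 kcal/mol, and the exo meta path, 16.2 kcal/mol, about the same.

Now walk each path to its transition state, and watch the two forming bonds. Start with the endo para path. How far apart are the reacting carbons there? C8-C1 at the transition state of the endo para path, 2.72 Å, is longer than C4-C6, 1.98 Å. How much of each bond exists at that point? For that you need bond orders, and the bond orders are of Wiberg's kind, in the IAO basis, at B3LYP-D3(BJ)/def2-SVP. C4-C6 has made 52% of its change in bond order at the transition state of the endo para path, and C8-C1 has made 20% of its change in bond order. Side by side, at the transition state of the endo para path, C4-C6 is further along than C8-C1.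

Turn to the exo para path, which makes the same two bonds. C4-C6 at the transition state of the exo para path, 2.07 Å, is shorter than C8-C1, 2.42 Å. C4-C6 has made 48% of its change in bond order at the transition state of the exo para path, and C8-C1 has made 27% of its change in bond order. Here too, C4-C6 is further along than C8-C1 at the transition state of the exo para path.

What do you find on the meta paths, where the partners are joined the other way round? C4-C1 at the transition state of the exo meta path, 2.32 Å, is longer than C8-C6, 2.13 Å. C4-C1 has made 34% of its change in bond order at the transition state of the exo meta path, and C8-C6 has made 44% of its change in bond order. The endo meta path makes those two bonds as well. C8-C6 at the transition state of the endo meta path, 2.11 Å, is shorter than C4-C1, 2.32 Å. C4-C1 has made 34% of its change in bond order at the transition state of the endo meta path, and C8-C6 has made 44% of its change in bond order.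

How far has each path gone at its saddle point, seen as a whole? The transition state is early in all four paths.

What about the products of the four paths? In rising order of the reaction energy in electronic energy between the separate, relaxed molecules of the two sides at ωB97M-V/def2-TZVP//B3LYP-D3(BJ)/def2-SVP in the gas phase: the endo meta path, -35.1 kcal/mol, and the endo para path, -35.0 kcal/mol, and the exo meta path, -34.3 kcal/mol, and the exo para path, -34.3 kcal/mol, about the same.

Back to the barriers, and to the gaps between paths. Among the two endo paths, the barrier in electronic energy above the separated molecules at ωB97M-V/def2-TZVP//B3LYP-D3(BJ)/def2-SVP in the gas phase of the endo meta path lies 2.3 kcal/mol above that of the endo para path. Between two paths that differ in both connection and shape, the barrier in electronic energy above the separated molecules at ωB97M-V/def2-TZVP//B3LYP-D3(BJ)/def2-SVP in the gas phase of the endo para path lies 3.1 kcal/mol below that of the exo meta path.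

That leaves the two para paths. What separates them? The barrier in electronic energy above the separated molecules at ωB97M-V/def2-TZVP//B3LYP-D3(BJ)/def2-SVP in the gas phase of the exo para path and that of the endo para path lie 1.0 kcal/mol apart, which counts as about the same. The endo para path and the exo para path lie too close to name a winner.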